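The forecaster had the drawn structures, the list of bonds that change, the shape asked for and the level of theory. It had no computed number of any kind. The structures are `C/[CH:6]=[CH:4]/[CH:8]=[CH:3]/Cl` and `[CH2:2]=[CH:1]C=O`, and the product is `C[C@@H]1C=C[C@H](Cl)C[C@H]1C=O`, a ring of six atoms as drawn.

What do the drawings fix? Partner A is `C/[CH:6]=[CH:4]/[CH:8]=[CH:3]/Cl`, which bears C3, C4, C6 and C8, and partner B is `[CH2:2]=[CH:1]C=O`, which bears C1 and C2. C6 bears the methyl group and C3 bears the chlorine. C1 bears the aldehyde group and C2 is a methylene end. C6-C1 forms and C3-C2 forms. C4-C8 rises to a double bond, and C6-C4, C8-C3 and C1-C2 drop to single bonds. The path in question is the exo one, with the s-cis arrangement of the aldehyde's carbonyl group and the C1-C2 double bond.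

How high would the climb be? The forecaster judged the orbital match of the two molecules to be a middling one. It reasoned that the barrier should be middling too. The forecaster thought that the exo, s-cis arrangement would cost somewhat more than the best alternative path.

Which new bond would be the shorter one at the saddle point? The forecaster reasoned that the aldehyde group would make C2 the most electrophilic carbon of its molecule. It mistakenly thought that lone-pair donation from chlorine would make C3 the nucleophilic end of the other; such donation in fact enriches C8 and the far end, C6. The forecaster concluded that C3-C2 should be the shorter of the two. It expected the methyl and formyl groups to keep C6-C1 long.

Where on the path would the saddle point lie? The forecaster pictured both new bonds as still long there. It expected a strongly exothermic reaction, and it concluded that the transition state should come early.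

Now the geometry of the optimised saddle point, whose reacting atoms form a ring of six. It shows C6-C1 measuring 2.52 Å at the transition state. For this bond, the forecast of 2.40 Å for C6-C1 is 0.12 Å shorter than the calculated value and counts as a hit.

The other new bond comes next, and the same structure has C3-C2 measuring 2.04 Å. The forecast of 2.15 Å for C3-C2 is 0.11 Å longer than the calculated value and counts as a hit.

How is the motion over the saddle shared out? The structure has a single imaginary frequency of 476i cm-1. In that mode, of the stretching of the two forming bonds in the imaginary mode, C3-C2 makes up 79%.

An energy needs its convention: the level is ωB97M-V/def2-TZVP//B3LYP-D3(BJ)/def2-SVP in the gas phase and the energies are given in electronic energy, unless something else is named; a barrier is counted from the separated molecules. The geometry level alone yields a barrier in electronic energy above the separated molecules at B3LYP-D3(BJ)/def2-SVP in the gas phase that comes to 10.6 kcal/mol. The split of this number is as follows: the 18.6 kcal/mol of electronic energy to distort partner A, the 11.0 kcal/mol of electronic energy to distort partner B and the electronic interaction energy of -19.0 kcal/mol between them add up to the barrier of 10.6 kcal/mol in electronic energy above the separated molecules at B3LYP-D3(BJ)/def2-SVP in the gas phase. With the refined energies the calculation finds a barrier in electronic energy above the separated molecules at ωB97M-V/def2-TZVP//B3LYP-D3(BJ)/def2-SVP in the gas phase that comes to 17.9 kcal/mol. On the height of the climb, the blind forecast of 19.0 kcal/mol for the barrier in electronic energy above the separated molecules at ωB97M-V/def2-TZVP//B3LYP-D3(BJ)/def2-SVP in the gas phase lies 1.1 kcal/mol over the calculated value and counts as a hit.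

The whole reaction has a reaction energy in electronic energy between the separate, relaxed molecules of the two sides at ωB97M-V/def2-TZVP//B3LYP-D3(BJ)/def2-SVP in the gas phase that comes to -45.6 kcal/mol.

How far have the bonds come at the saddle point? A word on the measures: the charges are IAO charges and the bond orders are of Wiberg's kind, in the IAO basis, at B3LYP-D3(BJ)/def2-SVP. By these measures C6-C1 stands at 24% of its change in bond order at the transition state, and C3-C2 stands at 46% of its change in bond order. Across the pair, the two forming bonds have made 35% of their change in bond order on average. As to the place of the saddle point on the path, the blind forecast that the transition state would be early holds: the saddle point is early.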